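Let us put the step on the board, `C/[N+:7]([CH2-:1])=[CH:2]/C.C1COC(C[C:5]#[CH:3])O1>>C[N:7]1[CH2:1][C:5](CC2OCCO2)=[CH:3][C@@H:2]1C`, and name the two molecules: partner A is `[CH2-:1]/[N+:7](C)=[CH:2]\C`, which bears C1, C2 and N7, and partner B is `[CH:3]#[C:5]CC1OCCO1`, which bears C3 and C5.

The forecaster thought partner A should be a very reactive dipole, with no stabilizing acceptor on it. As drawn, from left to right, this step is a 1,3-dipolar cycloaddition of an azomethine ylide to an alkyne.

Before we go on, let us read the drawing with care. N7 carries a methyl group and stands between C1, a methylene end, and C2, which bears a second methyl group. In partner B, C3 is the alkyne terminus, and C5 bears the chain that ends in the cyclic acetal. On the product side C2-C3 and C1-C5 are new bonds, so a five-membered ring closes through N7. C3 and C5 stay joined, now by a double bond, and the C2-N7 double bond drops to a single bond.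

Now let us follow the forecaster through these structures. The forecaster reasoned that partner B would offer no strong electronic steering, and it concluded that distortion of the two partners should set the barrier. The forecaster expected partner A to need little distortion, but it expected the alkyne to have to bend. That balance was what it judged would fix the height of the climb. The forecaster reasoned that trading two pi bonds for two sigma bonds should release a great deal of energy. From that it inferred an early saddle point with long forming bonds. The forecaster expected C2-C3 to be slightly more advanced than C1-C5, because it pictured a bare alkyne terminus meeting an iminium-like carbon at one end and a carbon with a side chain at the other.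

Let us go to the optimised saddle point and start at C3. The optimised structure has a C2-C3 distance of 2.39 Å at the transition state. The forecast of 2.22 Å for C2-C3 is 0.17 Å shorter than the calculated value. The other contact has a C1-C5 distance of 2.62 Å. The forecast of 2.30 Å for C1-C5 is 0.32 Å shorter than the calculated value.

How far have the bonds come at this point? The charges are IAO charges and the bond orders are of Wiberg's kind, in the IAO basis, at B3LYP-D3(BJ)/def2-SVP. In the new bonds we find a bond order of 0.24 for C2-C3 at the transition state and a bond order of 0.21 for C1-C5. Partner B still shows a bond order of 2.62 for C3-C5. Partner A shows a bond order of 1.33 for C2-N7 and a bond order of 1.32 for C1-N7. C2-C3 has covered 22% of the way to its product bond order, and C1-C5 has covered 20% of the way to its product bond order. On average the two forming bonds stand at 21% of their change in bond order. The blind forecast that the transition state would be early holds: the saddle point is early.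

Next we turn to the electrons moving between the molecules. Partner A has given up 0.14 e of charge at the transition state, and partner B has taken up 0.14 e of charge at the transition state. Among the frontier orbitals, the gap from the HOMO of partner A to the LUMO of partner B at B3LYP-D3(BJ)/def2-SVP, 5.2 eV, is smaller than the gap from the HOMO of partner B to the LUMO of partner A at B3LYP-D3(BJ)/def2-SVP, 7.2 eV.

That leaves the energies for the last part of the board. Unless something else is named, an energy here is an electronic energy at ωB97M-V/def2-TZVP on geometries from B3LYP-D3(BJ)/def2-SVP in the gas phase and a barrier is counted from the separated molecules. For the cost of reshaping the two molecules, the electronic distortion energy of partner A at B3LYP-D3(BJ)/def2-SVP in the gas phase, 6.7 kcal/mol, is smaller than that of partner B, 9.5 kcal/mol. Against that stands an electronic interaction energy of -16.6 kcal/mol between the two distorted partners at the transition state at B3LYP-D3(BJ)/def2-SVP in the gas phase. Across the whole step comes a reaction energy that comes to -86.6 kcal/mol in electronic energy between the separate, relaxed molecules of the two sides at ωB97M-V/def2-TZVP//B3LYP-D3(BJ)/def2-SVP in the gas phase. For the climb itself, one calculation gives a 3.3 kcal/mol barrier in electronic energy above the separated molecules at ωB97X-D/6-311+G(d,p)//B3LYP-D3(BJ)/def2-SVP in the gas phase. Our reference figure is a 2.9 kcal/mol barrier in electronic energy above the separated molecules at ωB97M-V/def2-TZVP//B3LYP-D3(BJ)/def2-SVP in the gas phase. The blind forecast of 14.0 kcal/mol for the barrier in electronic energy above the separated molecules at ωB97M-V/def2-TZVP//B3LYP-D3(BJ)/def2-SVP in the gas phase lies 11.1 kcal/mol over the calculated value.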